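Question: which bonds change in this step, and what barrier does it have? The nitrile oxide `FC(F)(F)[C:2]#[N+:8][O-:4]` carries a trifluoromethyl group on C2; N8 bears a formal positive charge and the terminal O4 a formal negative charge. The aldehyde `CO[C@H](C)[CH:9]=[O:6]` has a hydrogen on C9, and the other neighbour of C9 is a stereogenic carbon that bears a methoxy group and a methyl group. The product is `CO[C@H](C)[C@H:9]1[O:4][N:8]=[C:2](C(F)(F)F)[O:6]1`. As drawn, from left to right, this step is a 1,3-dipolar cycloaddition of a nitrile oxide to a carbonyl group. Two bonds form: C2-O6 joins the nitrile oxide carbon to the aldehyde oxygen, and O4-C9 joins the nitrile oxide oxygen to the aldehyde carbon. C2-N8, drawn triple in the nitrile oxide, is drawn double in the product, and O6-C9 drops to a single bond. The formal charges on N8 and O4 are gone from the product, whose five-membered ring runs C9, O4, N8, C2, O6 and back to C9. C9 is a stereocentre in the product, with a hydrogen, O4, O6 and the side chain that holds the methoxy group. One level serves throughout, B3LYP-D3(BJ)/def2-SVP, and the energies are electronic; a solvent model enters by single points alone, on the geometries optimised in the gas phase; as its zero a barrier has the separated molecules. In the gas phase this step's barrier is 11.6 kcal/mol; in a conductor-like polarizable continuum model of acetonitrile it is 14.4 kcal/mol; that makes a shift of +2.8 kcal/mol. With 72 steps of this class counted, the median of the shifts is +2.8 kcal/mol, and +2.3 kcal/mol to +3.5 kcal/mol is the span of eight in ten; this step belongs to those counted and lies within that span. When a further step of the class is taken up, the estimate of the barrier in the conductor-like model of acetonitrile is the value in the gas phase plus 2.8 kcal/mol; that estimate has a margin of 0.7 kcal/mol (so far does the span reach from its median); what the margin covers is the shift's spread among the counted steps, not a model's error. For the step at hand, 11.6 kcal/mol plus 2.8 kcal/mol gives 14.4 kcal/mol, the very value computed in the conductor-like model of acetonitrile, to the tenth; without the 2.8 kcal/mol of the rule the gap is 2.8 kcal/mol.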